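Which bonds change in the step `C[CH:6]=[N+:2]=[N-:9].CC/[CH:8]=[CH:3]/C=O>>CC[C@H:8]1[C@@H:6](C)[N:2]=[N:9][C@@H:3]1C=O`, and how high is its barrier?

C6-C8 and N9-C3 have to be made, and these are the two new bonds of the step. No bond has to break outright. C6-N2 drops to a single bond, and C8-C3 drops to a single bond. N2-N9 is drawn as a double bond on both sides of the arrow, so the drawing alone shows no change in it.

Start from the left side. Diazoethane, `C[CH:6]=[N+:2]=[N-:9]`, has three heavy atoms in a row at its reacting end: C6 carries a methyl group and one hydrogen, N2 in the middle bears the formal positive charge, and N9 at the terminus bears the formal negative charge. The aldehyde `CC/[CH:8]=[CH:3]/C=O` offers the carbon-carbon double bond C8-C3: C8 carries the ethyl group, C3 carries the formyl group, and the two groups stand trans across it. The two ends of diazoethane, C6 and N9, are the atoms that reach the two carbons of the aldehyde: C6 goes to C8, and N9 goes to C3. N2 takes part in neither new bond.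

The product `CC[C@H:8]1[C@@H:6](C)[N:2]=[N:9][C@@H:3]1C=O` can be read off the drawing. Its five-membered ring runs C8, C6, N2, N9, C3 and back to C8, with the two nitrogen atoms side by side and joined by a double bond. The methyl group stands on C6, the ethyl group on C8 and the formyl group on C3, so the three substituents keep their carbons. Each of these three ring carbons now has four single bonds, one of them to hydrogen, and the formal charges on N2 and N9 are gone. The carbon-oxygen double bond of the formyl group is drawn unchanged.

At the saddle point the reacting atoms form a ring of five atoms, and the carbonyl group of the aldehyde is s-cis to the reacting double bond C8-C3. How high does that saddle point lie?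

Energies are electronic, at B3LYP-D3(BJ)/def2-SVP; the barrier is counted from the complex of the two partners; each number in a solvent rests on single points at the gas-phase geometries and is set against the gas phase; 0.5 kcal/mol or less counts as about the same. In the calculation the step has a barrier of 10.9 kcal/mol in the gas phase. In acetonitrile the conductor-like model lowers the barrier by 1.2 kcal/mol and SMD lowers it by 0.7 kcal/mol. In toluene the conductor-like model lowers the barrier by 0.6 kcal/mol and SMD leaves it unchanged to the tenth of a kcal/mol: the second counts as about the same as in the gas phase. In the conductor-like model the barrier comes out 0.6 kcal/mol lower in acetonitrile than in toluene. Charges are IAO charges. The labelled atoms are C6, N2 and N9 of diazoethane and C8 and C3 of the aldehyde as drawn: C6-C8 and N9-C3 form, C6-N2 drops to a single bond, and C8-C3 drops to a single bond. Signs aside, the labelled atoms bear 0.22 e less charge at the transition state than at the reactant end of the path. In every 100 steps computed alike whose labelled atoms bear over 0.10 e less charge, signs aside, at the transition state, acetonitrile in the conductor-like model lowers the barrier in 31, raises it in 33 and leaves it about the same in 36: this step belongs to the 31 with the lower barrier; in SMD acetonitrile lowers this step's barrier.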